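In `CC(c1c(n([C@H](C)C[OH:9])nc(c1-c1ccc(cc1)Cl)-c1ccc(cc1)Cl)=O)=O.C1CCN(C1)c1cc[n+:6](cc1)[C:4](C(C)C)=O.CC([O-:3])=O>>c1c(Cl)ccc(c1)-c1c(-c2ccc(Cl)cc2)nn(c(=O)c1C(C)=O)[C@H](C)C[O:9][C:4](=O)C(C)C.[OH:3]C(C)=O.C1CCN(c2cc[n:6]cc2)C1` the bonds to be made are O9-C4 and H9-O3, and the bonds to be broken are C4-N6 and O9-H9.

As drawn, the step is an acyl transfer from an acyl pyridinium ion to an alcohol, with a carboxylate taking the proton.

What surrounds the reacting atoms? C4 is a carbonyl carbon: it carries a double-bonded oxygen and an isopropyl group, and its remaining bond goes to N6. N6 is the nitrogen of a six-membered pyridinium ring and bears the formal positive charge. The ring position opposite N6 holds a pyrrolidine ring, attached through its nitrogen. O9 belongs to a hydroxyl group on a methylene carbon, and that methylene carbon is bonded to a stereocentre carrying a methyl group and a ring nitrogen of the substrate. O3 is an oxygen of the acetate and bears the formal negative charge.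

Two atoms change partner: C4 goes from N6 to O9, and H9 goes from O9 to O3. O9 has a part in both changes. What do the four distances look like at the transition state?

Of the bonds to be broken, the calculation yields C4-N6 of length 1.49 Å at the start of the path and O9-H9 measuring 0.98 Å at the start of the path. Of the bonds to be made, it has O9-C4 at 1.35 Å at the path's end and H9-O3 measuring 0.98 Å at the end of the path. Between these two pictures, the four bonds appear as O9-C4 at 1.83 Å and H9-O3 at 1.32 Å and C4-N6 at 1.56 Å and O9-H9 at 1.12 Å at the transition state.

Bond orders are Wiberg's, from GFN2-xTB. How far has each bond changed at the saddle point? The two bonds to be made carry a bond order of 0.40 for O9-C4 in the transition structure, with a bond order of 0.30 for H9-O3. The two bonds to be broken carry a bond order of 0.78 for C4-N6, with a bond order of 0.51 for O9-H9.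

How high is the barrier to this arrangement? For the energies, the measure is gas-phase electronic energy, from the minimum on the reactant side; at the start of the path the molecules lie together as one complex. A neural network potential named OrbMol v2 supplied geometries and energies. The potential approximates ωB97M-V/def2-TZVPD. A small network taught on like steps at the potential's target DFT level corrected the electronic energies. The step requires a barrier that comes to 5.8 kcal/mol. One conformer and arrangement of the partners was followed, and a lower one is not ruled out.

Where does the step finish? The calculation finds a reaction energy that comes to -22.1 kcal/mol between the two end minima, with the products together as one complex. Electronic energies include no zero-point energy, and a hydrogen moves in this step. At the end of this path the pyridine has left the carbon; a shallow tetrahedral adduct on the way is not ruled out at the reference level.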